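A: Begin with the three-membered ring of `C=[C:5]1[C-:1](C)[N@H+:6]1[CH3:8]`. It holds C5, C1 and N6. C5 bears a methylene group outside the ring, C1 bears a methyl group and a formal negative charge, and N6 bears a methyl group, one hydrogen and a formal positive charge. My proposal for the opening: in step 1 N6-C5 breaks.

B: And what does that leave behind?

A: An open chain, `C=[C:5]=[C:1](C)[NH:6][CH3:8]`. The ring is gone. C5 now stands between two double bonds, one to the outer methylene carbon and one to C1. N6 is bonded to C1, to its methyl group and to its hydrogen. Both formal charges have vanished from the drawing.

B: So C5 is an allene centre, and N6 a neutral amine nitrogen on one end of it. Before you quote anything on the saddle point, say what your bond orders and charges are.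

A: Fair: charges are IAO charges and bond orders are Wiberg bond orders in the IAO basis, at B3LYP-D3(BJ)/def2-SVP on the data set's geometries. The saddle point has N6-C5 measuring 1.68 Å at the saddle point of step 1, and N6-C5 with a bond order of 0.64.

B: What about the ring bond that stays?

A: For that one the calculation finds C1-C5 with a bond order of 1.50.

B: Good. Now the allene. What do you propose next, and which atoms do you mean by your labels?

A: A word on the labels comes before the proposal. Labels run through the whole chain; which of several like atoms carries a label into the next step is our convention and no finding.

B: Understood. Go on.

A: The methyl group on N6 is C8, and one of its hydrogens is H8. My proposal is a hydrogen transfer: in step 2 C5-H8 forms and C8-H8 breaks.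

B: Draw the product.

A: `C=[CH:5]/[C:1](C)=[NH+:6]\[CH2-:8]`. C5 carries the former H8 and keeps its double bond to the outer methylene carbon. C1-C5 drops to a single bond. C1 is now double-bonded to N6, which has a formal positive charge, and C8 is a methylene carbon with a formal negative charge.

B: So the allene has become a vinyl group on an iminium carbon, with a carbanion drawn on the other side of nitrogen. Where does H8 sit at the saddle point, between C8 and C5?

A: The optimised saddle point has lengths of 1.50 Å for C8-H8 and 1.36 Å for C5-H8 at the saddle point of step 2. The bond orders there are C8-H8 with a bond order of 0.43 and C5-H8 with a bond order of 0.51.

B: And the skeleton between the two carbons?

A: It shows C8-N6 with a bond order of 1.15 and C1-C5 with a bond order of 1.42.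

B: Enough of structure. How high are the barriers, and how are they counted?

A: The conventions come before any number. At B3LYP-D3/TZVP in the gas phase, all energies are electronic energies, without zero-point or thermal corrections; a barrier counts from the molecule before its step, optimised on its own. The energies are the RGD1 data set's own, at B3LYP-D3/TZVP; the set tied each saddle point to its reaction by a trained classifier and reports no path followed from any of them at a DFT level; bond orders and charges are ours, at B3LYP-D3(BJ)/def2-SVP on its geometries. The data set lists step 2 in the opposite direction: there the side told here as the reactant is listed as the product, and the barrier told here is counted from the data set's own energies of the saddle point and of that side.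

B: And the joining of the two steps is whose work?

A: That is a fair question. We have joined these steps, which the data set holds as separate entries: one entry's product is the next entry's reactant, and its energies in the two entries agree within 0.05 kcal/mol. The numbers do not say that a molecule would take this road. The profile in kcal/mol, heights counted from the starting molecule: step 1, a barrier of 4.9 to a saddle point at 4.9, product at -51.9; step 2, a barrier of 35.9 to a saddle point at -16.0, product at -41.8.

B: Show me on the second step how a height is made.

A: Like this: the product of step 1 lies 51.9 kcal/mol below the starting molecule; step 2's barrier is 35.9 kcal/mol; so its saddle point lies 16.0 kcal/mol below the starting molecule.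

B: Which point stands at the top?

A: Here the highest point of this chain is the saddle point of step 1, 4.9 kcal/mol above the starting molecule.

B: And where is the last structure?

A: On that, this chain ends 41.8 kcal/mol below the starting molecule.

B: Then the question of the two barriers against each other.

A: By the computed energies, step 2 has the largest barrier, 35.9 kcal/mol, which is also the largest rise to any later saddle point: judged by electronic energy, it is the slowest step of this chain.

B: How does that sit beside the point you named as the top?

A: Indeed, the slowest step of this chain is not its highest point: step 2 has the largest barrier, and the highest point is the saddle point of step 1.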